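Look at the board with me and take the structures exactly as drawn: `F[c:5]1nc[cH:8][n:7][n:1]1.C[Si](C)(C)C[C:6]#[CH:4]>>C[Si](C)(C)C[c:6]1[c:5](F)nc[cH:8][cH:4]1.[N:7]#[N:1]`. What sits on the reacting atoms? The six-membered ring on the left holds three nitrogen atoms. Fluorine sits on C5, and C5 is bonded to N1. C8 carries a hydrogen and is bonded to N7, and N1 and N7 are bonded to each other. In the alkyne, C4 carries a hydrogen, and C6 carries a methylene group that bears the trimethylsilyl group. Join C5 to C6 and C8 to C4, and two new carbon-carbon bonds form. C5-N1 and N7-C8 break, and N1 and N7 leave as a pair.

So what do you need to ask? Does a bicyclic adduct stand on the path as a minimum? How high is the barrier, and from where do you count it? What does the level of theory do to that number?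

The step drawn here, read from left to right, is a Diels-Alder reaction of a triazine or pyridazine with an alkyne in which dinitrogen leaves in the same kinetic step. From the saddle point the path followed at this level leads down to the aromatic ring and dinitrogen and passes the bicyclic adduct's geometry without stopping at a minimum.

You want a height next, and a height needs a convention: energies are given in electronic energy at ωB97M-V/def2-TZVP//B3LYP-D3(BJ)/def2-SVP in the gas phase and a barrier is counted from the separated molecules, unless something else is named. How high is the climb, then? The calculation gives a 22.6 kcal/mol barrier above the separated molecules, in electronic energy at ωB97M-V/def2-TZVP//B3LYP-D3(BJ)/def2-SVP in the gas phase.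

But where does your count begin? Two starting points are open to you: the separated molecules, or the complex that the two form. Move your zero and the same saddle point carries a 27.2 kcal/mol barrier above the complex of the two partners, in electronic energy at ωB97M-V/def2-TZVP//B3LYP-D3(BJ)/def2-SVP in the gas phase. How far apart do the two zeros lie at the level of the geometries? Counted from the complex of the two partners the barrier in electronic energy at B3LYP-D3(BJ)/def2-SVP in the gas phase is 7.8 kcal/mol higher than counted from the separated molecules. One caution: in a basis of this size each partner borrows the other's basis functions once the two are close, which lowers the complex and the transition state by a few kcal/mol against the separated molecules (basis-set superposition).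

Now leave the structures alone and change only the method. What becomes of the barrier? With the saddle point and the minima on both sides kept as optimised at B3LYP-D3(BJ)/def2-SVP, the barrier in electronic energy above the separated molecules in the gas phase comes to 16.6 kcal/mol at B3LYP-D3(BJ)/def2-SVP, 15.5 kcal/mol at B3LYP-D3(BJ)/6-31G(d), 18.5 kcal/mol at PBE0-D3(BJ)/def2-TZVP and 22.6 kcal/mol at ωB97M-V/def2-TZVP. One shift runs this way: in electronic energy in the gas phase, the change from B3LYP-D3(BJ)/def2-SVP to B3LYP-D3(BJ)/6-31G(d)//B3LYP-D3(BJ)/def2-SVP lowers the barrier, counted from the separated molecules, by 1.1 kcal/mol. The other runs the opposite way: in electronic energy in the gas phase, the change from B3LYP-D3(BJ)/def2-SVP to PBE0-D3(BJ)/def2-TZVP//B3LYP-D3(BJ)/def2-SVP raises the barrier, counted from the separated molecules, by 1.9 kcal/mol.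

And where does the step lead you?

The calculation finds a -98.7 kcal/mol reaction energy between the minima at the two ends of the path, in electronic energy at ωB97M-V/def2-TZVP//B3LYP-D3(BJ)/def2-SVP in the gas phase. The path also has a -96.2 kcal/mol reaction energy between the minima at the two ends of the path, in electronic energy at B3LYP-D3(BJ)/def2-SVP in the gas phase.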